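Which bonds have to be made and broken in `C[N-:3][N+:7]#[C:5]C(F)(F)F.CC(=O)O[CH:9]=[CH2:8]>>CC(=O)O[C@@H:9]1[N:3](C)[N:7]=[C:5](C(F)(F)F)[CH2:8]1`?

As drawn, from left to right, this step is a 1,3-dipolar cycloaddition of a nitrile imine to an alkene.

Two bonds have to be made, C5-C8 and N3-C9, and no bond has to be broken outright. C5-N7 drops to a double bond, and C8-C9 drops to a single bond. The nitrile imine is a chain of three heavy atoms, N3, N7 and C5. N3 carries the formal negative charge and a methyl group. N7 carries the formal positive charge and stands between N3 and C5, with no hydrogen and no further group on it. C5 is joined to N7 by a triple bond and carries a trifluoromethyl group as its other substituent. The partner is vinyl acetate, an alkene with two different carbon ends. C8 is the methylene end, with two hydrogens and nothing else. C9 bears one hydrogen and the oxygen of the acetate group, whose carbonyl stands apart from the atoms that change their bonds. As the product is drawn, C5 bonds to the methylene end and N3 bonds to the end with the oxygen. What is new in the product is a five-membered ring with two adjacent nitrogens and no formal charges. N3 is a neutral ring nitrogen that keeps its methyl group, the ring holds a double bond between N7 and C5, and C9 is drawn as a stereocentre.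

Geometries from B3LYP-D3(BJ)/def2-SVP; on them electronic energies in the gas phase, barriers from the complex of the two partners. Counted from the separated molecules this step's barrier at B3LYP-D3(BJ)/def2-SVP is negative, -0.2 kcal/mol: the two first bind to a complex 8.2 kcal/mol below them, and the saddle point still lies below where they started; so the barriers here count from that complex. One caution: in a basis of this size each partner borrows the other's basis functions once the two are close, which lowers the complex and the transition state by a few kcal/mol against the separated molecules (basis-set superposition). 8.0 kcal/mol at B3LYP-D3(BJ)/def2-SVP, 8.7 kcal/mol at B3LYP-D3(BJ)/def2-TZVP: this step's barrier moves by +0.7 kcal/mol between the two. Among the 285 steps of its class computed alike the median move is +0.7 kcal/mol; between +0.1 kcal/mol and +1.5 kcal/mol lie eight of ten: this step lies inside that span. What to allow for on a next step of this class computed alike: 0.8 kcal/mol around the barrier at B3LYP-D3(BJ)/def2-SVP with the class's median added, as in eight of ten or more of these steps. For this step the sum is 8.7 kcal/mol and the barrier at B3LYP-D3(BJ)/def2-TZVP 8.7 kcal/mol: 0.0 kcal/mol apart, within the allowance; taken as it is, the barrier at B3LYP-D3(BJ)/def2-SVP misses that at B3LYP-D3(BJ)/def2-TZVP by 0.7 kcal/mol; this step is itself among the 285 steps counted.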